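Bonds to make and break in `C[C:6]1(C)[CH:2]=[CH:7][C:4](c2c(F)c(F)c(F)c(F)c2F)=[CH:9][S:8]1>>C[C:6](C)=[CH:2]/[CH:7]=[C:4](/c1c(F)c(F)c(F)c(F)c1F)[CH:9]=[S:8]`: the one link to cut is S8-C6, and every other pair of bonded atoms on the right is already bonded on the left.

The step drawn here, read from left to right, is a six-electron ring opening of a 2H-thiopyran, in which the bond from sulfur to the saturated ring carbon breaks, to an open-chain thiocarbonyl compound with a cis middle double bond.

On the left stands a six-membered ring of five carbons and one sulfur. The sulfur, S8, has two ring neighbours, C6 and C9. C6 carries two methyl groups and is tied to C2 on its other side. C2 and C7 each carry one hydrogen, and C2-C7 is a double bond. C7 is joined to C4, and C4 holds the pentafluorophenyl ring. C4-C9 is the other double bond of the ring, and C9 bears one hydrogen and is bonded to S8.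

On the right the ring is open: a chain of five carbons capped by sulfur, in the order C6, C2, C7, C4, C9, S8. Every double bond of the chain stands in a new place. C6-C2 rises to a double bond, and the two methyl groups now sit at the end of an alkene. C2-C7 drops to a single bond. C7-C4 rises to a double bond, and the pentafluorophenyl ring now sits on that alkene carbon. C4-C9 drops to a single bond. S8-C9 rises to a double bond. The sulfur is bonded to C9 alone and is the last atom of the chain.

The two levels differ in how the energy is computed, not in the structures: the geometries are those of B3LYP-D3(BJ)/def2-SVP; the comparison is of electronic energies in the gas phase; by reaction energy is meant the difference between the reactant and the product, each at its lowest located minimum.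

At B3LYP/def2-SVP this step's reaction energy is 9.0 kcal/mol; at B3LYP-D3(BJ)/def2-SVP it is 12.4 kcal/mol: the reaction energy shifts by +3.4 kcal/mol.

In this class, with 290 steps counted, the shift has its median at +2.7 kcal/mol; +1.4 kcal/mol to +4.0 kcal/mol holds eight of ten; this step is among those counted and lies inside that span.

As to a further step of the class, add 2.7 kcal/mol to the value at B3LYP/def2-SVP, and the result estimates that step's reaction energy at B3LYP-D3(BJ)/def2-SVP, allowing 1.3 kcal/mol (how far that span reaches from its median); what the margin covers is the shift's spread among the counted steps, not the error of either level.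

This step by the rule: 9.0 kcal/mol plus 2.7 kcal/mol comes to 11.7 kcal/mol; the calculation at B3LYP-D3(BJ)/def2-SVP has 12.4 kcal/mol, a gap of 0.7 kcal/mol, inside the margin.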